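Which bonds have to be made and broken, named by their atom labels, in `CCC(=O)c1ccc(-[c:2]2[n:7][s:6][c:3](=O)[o:5]2)cc1>>CCC(=O)c1ccc([C:2]#[N+:7][S-:6])cc1.O=[C:3]=[O:5]`? As drawn, from left to right, this step is a loss of carbon dioxide from a 1,3,4-oxathiazol-2-one to a nitrile sulfide.

What does the starting molecule hold? `CCC(=O)c1ccc(-[c:2]2[n:7][s:6][c:3](=O)[o:5]2)cc1` is one neutral molecule built on a five-membered ring, drawn with no formal charges. Around the ring the atoms run C2, N7, S6, C3, O5 and back to C2. C3 carries a carbonyl oxygen outside the ring, and it is bonded to S6 on one side and to O5 on the other. C2 carries a benzene ring. The para carbon of that benzene ring bears a propanoyl group, a ketone that stands outside the labelled atoms and is drawn alike on both sides of the arrow.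

Which bonds break, and which form? C2-O5 and S6-C3 break. Both are bonds of the five-membered ring, and they lie on opposite sides of it. Cutting the two leaves C2, N7 and S6 in one fragment, and C3, O5 and the carbonyl oxygen in the other. No bond forms between atoms that were apart in the reactant, and one molecule becomes two.

What is new in the two products? The nitrile sulfide `CCC(=O)c1ccc([C:2]#[N+:7][S-:6])cc1` has a triple bond at C2-N7, and its chain ends in S6. N7 now bears a formal positive charge and S6 a formal negative charge, while C2 bears the benzene ring and the triple bond. In `O=[C:3]=[O:5]`, C3-O5 rises to a double bond, and C3 now bears two doubly bonded oxygens.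

Barriers from the reactant at its lowest located minimum, in electronic energy, in the gas phase, on geometries optimised at B3LYP-D3(BJ)/def2-SVP. The barrier of this step: 34.5 kcal/mol at B3LYP/def2-SVP; 34.4 kcal/mol at B3LYP-D3(BJ)/def2-SVP; the move, -0.1 kcal/mol. Among the 97 steps of its class computed alike the median move is -0.2 kcal/mol; between -0.4 kcal/mol and -0.1 kcal/mol lie eight of ten: this step lies at the upper edge of that span. A small median move, -0.2 kcal/mol: on a next step of this class computed alike allow for 0.2 kcal/mol around the barrier at B3LYP/def2-SVP with the median added: so near the sum came to the barrier at B3LYP-D3(BJ)/def2-SVP in eight of ten or more of these steps. Held against this step: the sum, 34.3 kcal/mol, lies 0.1 kcal/mol from the barrier at B3LYP-D3(BJ)/def2-SVP, 34.4 kcal/mol: inside the allowance. On the same geometries the more reliable ωB97M-V/def2-TZVP gives this step a barrier of 42.4 kcal/mol.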